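I start with the drawing. One partner is `CO[c:5]1o[cH:4][cH:7][cH:2]1`, a five-membered ring with a methoxy group on C5. C4 is the other ring carbon bonded to the ring oxygen, and C2 and C7 lie between C5 and C4 on the far side. The other partner in the 2-furyl member is the aldehyde `c1coc(C[CH:8]=[O:3])c1`, with its carbonyl at C8 and O3. The 1,3-dioxolan-2-yl member has `C1COC(C[CH:8]=[O:3])O1` in its place. I write out the reaction of the 2-furyl member: `CO[c:5]1o[cH:4][cH:7][cH:2]1.c1coc(C[CH:8]=[O:3])c1>>CO[C@:5]12O[C@H:4]([CH:7]=[CH:2]1)[O:3][C@@H:8]2Cc1ccco1`. I count two new bonds. C5-C8 forms and C4-O3 forms. C8-O3 drops to a single bond. C2-C7 rises to a double bond. C5-C2 and C7-C4 each drop to a single bond.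

Now I locate the change. It sits on no reacting atom and next to none. C8 carries a methylene, and the methylene carries the varied group. That is the one difference between the two members.

The forecaster reasoned that the methylene would block conjugation with the carbonyl. It judged the inductive pull of the two groups to be roughly comparable. The forecaster expected the contact between the chain and the furan diene in the endo transition state to decide the difference. The forecaster pictured the flat furyl ring lying face to face with that diene. The puckered dioxolane ring should offer a less favourable contact. The forecaster concluded that the 2-furyl member would have the lower barrier, and it guessed the size of the gap.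

Now the barriers. The setting, unless another is named: electronic energy, ωB97M-V/def2-TZVP//B3LYP-D3(BJ)/def2-SVP, the gas phase, with a barrier measured from the separated molecules. The blind forecast that the 2-furyl member would have the lower barrier holds: the barrier in electronic energy above the separated molecules at ωB97M-V/def2-TZVP//B3LYP-D3(BJ)/def2-SVP in the gas phase for the 2-furyl member, 22.7 kcal/mol, is lower than that for the 1,3-dioxolan-2-yl member, 24.3 kcal/mol. As for the size of the gap, the blind forecast of 1.2 kcal/mol for the gap by which the 2-furyl member would lie below the other, both barriers taken in electronic energy above the separated molecules at ωB97M-V/def2-TZVP//B3LYP-D3(BJ)/def2-SVP in the gas phase, came out 0.4 kcal/mol too small, which counts as a hit. Set side by side, the barrier in electronic energy above the separated molecules at ωB97M-V/def2-TZVP//B3LYP-D3(BJ)/def2-SVP in the gas phase of the 1,3-dioxolan-2-yl member lies 1.6 kcal/mol above that of the 2-furyl member.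

I turn to the transition states. I need a measure for how far each new bond has come. By bond order is meant the Wiberg bond order in the IAO basis, by charge the IAO charge, at B3LYP-D3(BJ)/def2-SVP. The chain hangs on C8. I take C5-C8, then C4-O3, one member at a time. At the transition state of the 2-furyl member, C5-C8 is further along than C4-O3. At the transition state of the 1,3-dioxolan-2-yl member, C4-O3 is less advanced than C5-C8.

Next I put the two members beside each other, atom by atom. The two members are about the same in the share of its change in bond order that C5-C8 has made, the share of its change in bond order that C4-O3 has made, the charge on C5, the charge on C4, the charge on C8 and the charge on O3, all at the transition state.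

Where on the path does each saddle point stand? The transition state is central in both members.

Where does the step end? The 2-furyl member ends at `CO[C@]12C=C[C@H](O[C@@H]1Cc1ccco1)O2`, and the 1,3-dioxolan-2-yl member ends at `CO[C@]12C=C[C@H](O[C@@H]1CC1OCCO1)O2`. The reaction energy in electronic energy between the separate, relaxed molecules of the two sides at ωB97M-V/def2-TZVP//B3LYP-D3(BJ)/def2-SVP in the gas phase for the 2-furyl member, -3.5 kcal/mol, is lower than that for the 1,3-dioxolan-2-yl member, -2.4 kcal/mol.

I look at the barriers one last time. The barrier in electronic energy above the separated molecules at B3LYP-D3(BJ)/def2-SVP in the gas phase for the 1,3-dioxolan-2-yl member, 22.0 kcal/mol, is higher than that for the 2-furyl member, 20.6 kcal/mol.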